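Two groups stand on the reacting carbons of `FC(F)(F)[C:6]1=[C:2](c2ncco2)[CH2:7][N:9]=[N:4][CH2:3]1>>FC(F)(F)[C:6]([C:2](c1ncco1)=[CH2:7])=[CH2:3].[N:9]#[N:4]`: a trifluoromethyl group on C6 and an oxazole ring on C2. The oxazole is attached through its carbon between its oxygen and its nitrogen. The step drawn here, read from left to right, is a retro-Diels-Alder loss of dinitrogen from a 3,6-dihydropyridazine to a diene.

The reactant is a six-membered ring of four carbons and two nitrogens, and its atoms run C6, C2, C7, N9, N4, C3 around the ring. C6 and C2 are joined by the carbon-carbon double bond of the ring, and each bears its substituent and no hydrogen. N9 and N4 are joined by the nitrogen-nitrogen double bond and bear neither hydrogen nor substituent. Two methylene carbons link these double bonds: C7, bonded to C2 and to N9, and C3, bonded to C6 and to N4. The two sides of the ring differ as drawn: C7 is next to the carbon with the oxazole, and C3 is next to the carbon with the trifluoromethyl group. Neither substituent has a bond among those that change.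

Two bonds break, C7-N9 and C3-N4, and these are the two bonds that tie the nitrogens to the carbon framework. No bond forms between atoms that were not already bonded. N4-N9 becomes the triple bond of free dinitrogen. C7-C2 rises to a double bond, C6-C3 rises to a double bond, and C2-C6 drops to a single bond. The organic product is an open chain whose two double bonds end in the methylene groups C7 and C3, with the oxazole on C2 and the trifluoromethyl group on C6.

Both barriers count from the reactant at its lowest located minimum, at B3LYP-D3(BJ)/def2-SVP, with geometries and harmonic frequencies of that level, as an ideal gas at 298.15 K and 1 atm; in this class one molecule passes through the saddle point. A Gibbs free energy of activation adds to the electronic barrier the changes in zero-point energy, thermal enthalpy and, times minus the temperature, entropy. This reaction's barrier: 10.8 kcal/mol in electronic energy, 9.2 kcal/mol in free energy; the correction is -1.6 kcal/mol. 337 reactions counted for the class: a median correction of -1.9 kcal/mol, four in five between -2.3 kcal/mol and -1.3 kcal/mol; here it lies inside that range. What to try on a further reaction of the class: take off 1.9 kcal/mol, allow a margin of 0.6 kcal/mol; at least four cases in five stayed inside that. For this reaction the median correction gives 8.9 kcal/mol, the computed barrier 9.2 kcal/mol: a gap of 0.3 kcal/mol, inside the margin.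

How often such an estimate holds was counted on some computed cases of the class; for further cases it may hold less often.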